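The nitrone `CC/[CH:9]=[N+:7](/C)[O-:1]` and the terminal alkyne `COC(=O)C[C:2]#[CH:8]` can join in two ways, and the two paths differ in which alkyne carbon meets which end of the nitrone. In the nitrone, C9 carries the ethyl group and a hydrogen and is double-bonded to N7. N7 bears the methyl group and a formal positive charge, and O1, attached to N7, bears a formal negative charge. In the alkyne, C2 is the substituted carbon, joined to the methylene group of the ester side chain, and C8 is the terminal carbon with its hydrogen.

The substituted carbon at carbon path is drawn as `CC/[CH:9]=[N+:7](/C)[O-:1].COC(=O)C[C:2]#[CH:8]>>CC[C@@H:9]1[N:7](C)[O:1][CH:8]=[C:2]1CC(=O)OC`: two new bonds form, C9-C2 and O1-C8. The substituted carbon at oxygen path is drawn as `CC/[CH:9]=[N+:7](/C)[O-:1].COC(=O)C[C:2]#[CH:8]>>CC[C@@H:9]1[N:7](C)[O:1][C:2](CC(=O)OC)=[CH:8]1`: here the two new bonds are C9-C8 and O1-C2. The ring of `CC[C@H:9]1[C:2](CC(=O)OC)=[CH:8][O:1][N:7]1C` runs through C9, N7, O1, C8 and C2, with the side chain on C2 next to C9. The ring of `CC[C@H:9]1[CH:8]=[C:2](CC(=O)OC)[O:1][N:7]1C` runs through C9, N7, O1, C2 and C8, with the side chain on C2 next to O1. Each of these drawn rings has five atoms, and no formal charge remains on N7 or O1. C9-N7 drops to a single bond on both paths, and the triple bond of the alkyne becomes a ring double bond. At the transition state of each path, the reacting atoms form a ring of five atoms.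

By bond order is meant the Wiberg bond order in the IAO basis, by charge the IAO charge, at B3LYP-D3(BJ)/def2-SVP. Four questions are open. How far has each new bond come at each transition state? Which pairing of atoms comes with the lower barrier? Do the charges on the reacting atoms differ between the two transition states? Do the two ring products differ in energy?

Take the pairing of C2 with C9: C9-C2 has made 33% of its change in bond order at the transition state of the substituted carbon at carbon path, and O1-C8 has made 31% of its change in bond order. Take the pairing of C8 with C9: C9-C8 has made 35% of its change in bond order at the transition state of the substituted carbon at oxygen path, and O1-C2 has made 27% of its change in bond order. As for the position of these saddle points along the reaction coordinate, the transition state is early in both paths.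

The height of the two saddle points is the next matter. The level is ωB97M-V/def2-TZVP//B3LYP-D3(BJ)/def2-SVP in the gas phase, the energies are given in electronic energy and a barrier is counted from the separated molecules, unless something else is named. On that footing, from the substituted carbon at carbon path to the substituted carbon at oxygen path the barrier in electronic energy above the separated molecules at ωB97M-V/def2-TZVP//B3LYP-D3(BJ)/def2-SVP in the gas phase goes down by 2.1 kcal/mol, from 12.7 kcal/mol to 10.6 kcal/mol. With this gap in hand, the substituted carbon at oxygen path is favoured over the substituted carbon at carbon path, of the paths computed.

Where do the two transition states differ in charge? Start with the nitrone atoms: the charge on C9 at the transition state of the substituted carbon at carbon path, -0.03 e, and that at the transition state of the substituted carbon at oxygen path, -0.02 e, are about the same, and the charge on O1 at the transition state of the substituted carbon at carbon path, -0.43 e, is more positive than that at the transition state of the substituted carbon at oxygen path, -0.46 e. And the alkyne carbons? On the substituted carbon at carbon path, the saddle point has a charge of -0.10 e on C2 at the transition state of the substituted carbon at carbon path and a charge of -0.16 e on C8. On the substituted carbon at oxygen path, the saddle point has a charge of 0.03 e on C2 at the transition state of the substituted carbon at oxygen path and a charge of -0.27 e on C8.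

For the balance between the two new bonds, at the transition state of the substituted carbon at carbon path, C9-C2 and O1-C8 are about equally far along. The two ring products are isomers of one another, and their energies answer the remaining question. The reaction energy in electronic energy between the separate, relaxed molecules of the two sides at ωB97M-V/def2-TZVP//B3LYP-D3(BJ)/def2-SVP in the gas phase on the substituted carbon at carbon path, -51.3 kcal/mol, is higher than that on the substituted carbon at oxygen path, -52.9 kcal/mol. Finally, for the same two saddle points, the barrier in electronic energy above the separated molecules at B3LYP-D3(BJ)/def2-SVP in the gas phase on the substituted carbon at carbon path, 7.4 kcal/mol, is higher than that on the substituted carbon at oxygen path, 5.1 kcal/mol.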